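I start with the drawing: `[CH:6]#[N+:5][CH2-:3].COCC[C:4]#[CH:2]>>COCC[C:4]1=[CH:2][CH2:3][N:5]=[CH:6]1`. I go atom by atom. C2 carries one hydrogen and is triple-bonded to C4. C4 carries a two-carbon chain that ends in a methoxy group. C3 is a methylene end with a formal negative charge. N5 next to it has a formal positive charge. C6 carries one hydrogen and is triple-bonded to N5. C3-C2 forms. C6-C4 forms. In the product, C3 is a methylene group between C2 and N5. The drawn product has one ring of five atoms, with one carbon-carbon double bond and one carbon-nitrogen double bond.

The step drawn here, read from left to right, is a 1,3-dipolar cycloaddition of a nitrile ylide to an alkyne.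

How high should the climb be? The forecaster reasoned that this dipole ranks among the most reactive ones. It thought the main interaction would join the filled orbital of the ylide to the empty pi orbital of the alkyne. It judged an alkyne with only an alkyl chain to be a weak partner for that interaction. It reasoned that the reactive dipole should still outweigh the weak partner. It assumed that bending the linear dipole would carry the main distortion cost.

What about the far end of the path? The forecaster argued that two weak pi bonds would give way to two strong carbon-carbon sigma bonds. It expected the imine and the alkene of the product to add to that gain. It concluded that the step should run strongly downhill.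

Now I want numbers. Energies are given in electronic energy at ωB97M-V/def2-TZVP//B3LYP-D3(BJ)/def2-SVP in the gas phase and a barrier is counted from the separated molecules, unless something else is named. For the saddle point, the calculation gives a barrier of 11.4 kcal/mol above the separated molecules, in electronic energy at ωB97M-V/def2-TZVP//B3LYP-D3(BJ)/def2-SVP in the gas phase. The blind forecast of 6.0 kcal/mol for the barrier in electronic energy above the separated molecules at ωB97M-V/def2-TZVP//B3LYP-D3(BJ)/def2-SVP in the gas phase came out 5.4 kcal/mol too low.

I keep the same geometries and change only the level. The barrier in electronic energy above the separated molecules in the gas phase, always with the saddle point and the minima on both sides as optimised at B3LYP-D3(BJ)/def2-SVP, comes to 8.8 kcal/mol at B3LYP-D3(BJ)/def2-SVP, 9.0 kcal/mol at M06-2X/6-31G(d), 9.1 kcal/mol at PBE0-D3(BJ)/def2-TZVP, 11.5 kcal/mol at ωB97X-D/6-311+G(d,p) and 11.4 kcal/mol at ωB97M-V/def2-TZVP. Now I hold three of these against the geometry's own level, one at a time. Here is the opening comparison: in electronic energy in the gas phase, the change from B3LYP-D3(BJ)/def2-SVP to M06-2X/6-31G(d)//B3LYP-D3(BJ)/def2-SVP moves the barrier, counted from the separated molecules, by 0.2 kcal/mol: the two values count as about the same. I go on to the second: in electronic energy in the gas phase, the change from B3LYP-D3(BJ)/def2-SVP to PBE0-D3(BJ)/def2-TZVP//B3LYP-D3(BJ)/def2-SVP moves the barrier, counted from the separated molecules, by 0.3 kcal/mol: the two values count as about the same. Now the third: in electronic energy in the gas phase, the change from B3LYP-D3(BJ)/def2-SVP to ωB97X-D/6-311+G(d,p)//B3LYP-D3(BJ)/def2-SVP raises the barrier, counted from the separated molecules, by 2.7 kcal/mol.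

Last, four more cases remain. I begin with one solvent: at B3LYP-D3(BJ)/def2-SVP, in electronic energy, a conductor-like polarizable continuum model of toluene in place of the gas phase raises the barrier, counted from the separated molecules, by 1.2 kcal/mol. The other model on that solvent comes next: at B3LYP-D3(BJ)/def2-SVP, in electronic energy, the SMD (solvation model based on density) continuum model of toluene in place of the gas phase moves the barrier, counted from the separated molecules, by 0.9 kcal/mol: the two values count as about the same. Now I turn to the second solvent: at B3LYP-D3(BJ)/def2-SVP, in electronic energy, a conductor-like polarizable continuum model of acetonitrile in place of the gas phase raises the barrier, counted from the separated molecules, by 2.2 kcal/mol. Its other model remains: at B3LYP-D3(BJ)/def2-SVP, in electronic energy, the SMD (solvation model based on density) continuum model of acetonitrile in place of the gas phase raises the barrier, counted from the separated molecules, by 1.7 kcal/mol.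

I leave the climb and ask where the step leads. The step has a -88.9 kcal/mol reaction energy between the minima at the two ends of the path, in electronic energy at B3LYP-D3(BJ)/def2-SVP in the gas phase. It also has a -92.5 kcal/mol reaction energy between the minima at the two ends of the path, in electronic energy at ωB97M-V/def2-TZVP//B3LYP-D3(BJ)/def2-SVP in the gas phase. I also get a -95.0 kcal/mol reaction energy between the separate, relaxed molecules of the two sides, in electronic energy at ωB97M-V/def2-TZVP//B3LYP-D3(BJ)/def2-SVP in the gas phase. The blind forecast of -72.0 kcal/mol for the reaction energy in electronic energy between the separate, relaxed molecules of the two sides at ωB97M-V/def2-TZVP//B3LYP-D3(BJ)/def2-SVP in the gas phase came out 23.0 kcal/mol too high.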